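The step is drawn as `COC[C@@H:9]1[C:1](=O)[CH:8]=[C:6]1c1ccccc1>>COC/[CH:9]=[C:6](\c1ccccc1)[CH:8]=[C:1]=O`. On the left, a four-membered ring holds C1, C8, C6 and C9. C1 is the carbonyl carbon. C9 stands next to it and bears a methoxymethyl group and one hydrogen. C6 bears the phenyl group, and C8 bears one hydrogen and shares the ring double bond with C6.

Which bonds have to change to reach the right-hand side? C1-C9 breaks, and the ring is gone. C1-C8 rises to a double bond, and the carbonyl carbon C1 now has double bonds on both sides. C6-C9 rises to a double bond as well. C8-C6 drops to a single bond. The phenyl group stays on C6 and the methoxymethyl group stays on C9. As drawn, from left to right, this step is an electrocyclic ring opening of a cyclobutenone to a vinylketene.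

How high is the barrier to this change at the level of the optimisation? The saddle point and the minima on both sides were optimised at B3LYP-D3(BJ)/def2-SVP, and every other level here is a single point on those geometries. The level is B3LYP-D3(BJ)/def2-SVP in the gas phase and the energies are given in electronic energy, unless something else is named; a barrier is counted from the reactant at its lowest located minimum. This step faces a barrier in electronic energy above the reactant at its lowest located minimum at B3LYP-D3(BJ)/def2-SVP in the gas phase that comes to 28.4 kcal/mol.

What do the two single points give for the same saddle point? Taken in turn, the first brings a barrier in electronic energy above the reactant at its lowest located minimum at PBE0-D3(BJ)/def2-TZVP//B3LYP-D3(BJ)/def2-SVP in the gas phase that comes to 29.2 kcal/mol. The second brings a barrier in electronic energy above the reactant at its lowest located minimum at ωB97X-D/def2-SVP//B3LYP-D3(BJ)/def2-SVP in the gas phase that comes to 33.1 kcal/mol.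

What separates the two sides of the reaction, once the saddle point is left aside? The optimisation level itself gives a 2.7 kcal/mol reaction energy in electronic energy between the separate, relaxed molecules of the two sides at B3LYP-D3(BJ)/def2-SVP in the gas phase. The first single point gives a 4.7 kcal/mol reaction energy in electronic energy between the separate, relaxed molecules of the two sides at PBE0-D3(BJ)/def2-TZVP//B3LYP-D3(BJ)/def2-SVP in the gas phase. The second gives a 6.8 kcal/mol reaction energy in electronic energy between the separate, relaxed molecules of the two sides at ωB97X-D/def2-SVP//B3LYP-D3(BJ)/def2-SVP in the gas phase.

How far does each single point stand from the barrier at the level of the optimisation? Again in the same order, going from B3LYP-D3(BJ)/def2-SVP to PBE0-D3(BJ)/def2-TZVP//B3LYP-D3(BJ)/def2-SVP, in electronic energy in the gas phase, moves the barrier, counted from the reactant at its lowest located minimum, by 0.8 kcal/mol, which counts as about the same. And for the second single point, going from B3LYP-D3(BJ)/def2-SVP to ωB97X-D/def2-SVP//B3LYP-D3(BJ)/def2-SVP, in electronic energy in the gas phase, raises the barrier, counted from the reactant at its lowest located minimum, by 4.7 kcal/mol.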